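Start with what the drawing shows. In `[H]/N=[CH:3]\[N:7](O)/[C:8](N)=[CH:5]/N` the nitrogen N7 carries a hydroxyl group and two carbon substituents. One is C3, the carbon of an imine unit that also bears a hydrogen. The other is C8, which carries an amino group and is joined by a double bond to C5; C5 in turn bears an amino group and a hydrogen. In the product `[H]/N=[CH:3]\[CH:5](N)/[C:8](N)=[N:7]\O` the imine carbon C3 is attached to C5, and N7 is left with its hydroxyl group and C8 alone.

What has to change to get from one to the other? N7-C3 breaks and C3-C5 forms. N7-C8 rises to a double bond, while C8-C5 drops to a single bond. The imine group thus moves from the nitrogen end to the carbon end of the three-atom unit N7, C8, C5. At the saddle point the reacting atoms C3, N7, C8 and C5 form a ring of four atoms.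

How high is the climb through that saddle point, and what number does each level of theory put on it? Before any energy can be read, its convention has to be fixed: unless something else is named, an energy here is an electronic energy at B3LYP-D3(BJ)/def2-SVP in the gas phase, and a barrier is counted from the minimum at the reactant end of the path. The saddle point and the minima on both sides were optimised at B3LYP-D3(BJ)/def2-SVP, and every other level is a single point on those structures.

With that settled, the barriers can be set side by side: keeping the structures of the saddle point and of the minima on both sides as B3LYP-D3(BJ)/def2-SVP gave them, the barrier in electronic energy above the minimum at the reactant end of the path in the gas phase is 56.8 kcal/mol at B3LYP-D3(BJ)/def2-SVP, 57.2 kcal/mol at B3LYP/def2-SVP, 59.1 kcal/mol at M06-2X/def2-TZVP and 59.6 kcal/mol at ωB97M-V/def2-TZVP.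

What about the energy between the two ends of the path? The geometry's own level yields a reaction energy in electronic energy between the minima at the two ends of the path at B3LYP-D3(BJ)/def2-SVP in the gas phase that comes to -9.4 kcal/mol. Leaving the dispersion term out, one obtains a reaction energy in electronic energy between the minima at the two ends of the path at B3LYP/def2-SVP//B3LYP-D3(BJ)/def2-SVP in the gas phase that comes to -8.9 kcal/mol. The next level in the series returns a reaction energy in electronic energy between the minima at the two ends of the path at M06-2X/def2-TZVP//B3LYP-D3(BJ)/def2-SVP in the gas phase that comes to -11.0 kcal/mol. The remaining level has a reaction energy in electronic energy between the minima at the two ends of the path at ωB97M-V/def2-TZVP//B3LYP-D3(BJ)/def2-SVP in the gas phase that comes to -12.8 kcal/mol.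

Now the shifts of the barrier against the geometry's own level, in the same order. What does the dispersion term do by itself? The computed reply is that at B3LYP-D3(BJ)/def2-SVP, in electronic energy, the D3(BJ) dispersion term moves the barrier, counted from the minimum at the reactant end of the path, by 0.4 kcal/mol, which counts as about the same. For the next level, in electronic energy in the gas phase, the change from B3LYP-D3(BJ)/def2-SVP to M06-2X/def2-TZVP//B3LYP-D3(BJ)/def2-SVP raises the barrier, counted from the minimum at the reactant end of the path, by 2.3 kcal/mol. For the remaining one, in electronic energy in the gas phase, the change from B3LYP-D3(BJ)/def2-SVP to ωB97M-V/def2-TZVP//B3LYP-D3(BJ)/def2-SVP raises the barrier, counted from the minimum at the reactant end of the path, by 2.8 kcal/mol.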